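`C=C/[CH:2]=[N+:6](/C)[CH2-:4].C/[CH:8]=[CH:1]/CC#N`

Let us begin with what stays the same in both reactions. The alkene partner is `C/[CH:8]=[CH:1]/CC#N` each time, with its double bond between C8 and C1 and a cyanomethyl group on C1. The dipole keeps its methyl group on N6, which bears the positive formal charge as drawn, and its methylene end at C4, which bears the negative one. In each reaction C2-C8 and C4-C1 form in the same step, C8-C1 and C2-N6 each drop to a single bond, and a ring of five atoms closes.

What differs is the group on C2. We write the vinyl member out as `C=C/[CH:2]=[N+:6](/C)[CH2-:4].C/[CH:8]=[CH:1]/CC#N>>C=C[C@H:2]1[N:6](C)[CH2:4][C@@H:1](CC#N)[C@@H:8]1C`, and the acetyl member brings the dipole `C/[N+:6]([CH2-:4])=[CH:2]/[C:3](C)=O` to the same alkene, with C3 as its carbonyl carbon. C2 is one of the reacting atoms, and it gains a bond to C8. The change sits directly on an atom that gains a bond.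

That leaves us some questions for the board. How high is the barrier in each member? What happens at each new bond at the transition state? How is charge placed on the reacting carbons, and where does each step end?

For the energies, unless the sentence names something else, read every energy as electronic energy at ωB97M-V/def2-TZVP on geometries from B3LYP-D3(BJ)/def2-SVP in the gas phase and every barrier as measured from the separated molecules. On the barrier itself, from the vinyl member to the acetyl member the barrier in electronic energy above the separated molecules at ωB97M-V/def2-TZVP//B3LYP-D3(BJ)/def2-SVP in the gas phase goes up by 2.9 kcal/mol, from 3.4 kcal/mol to 6.3 kcal/mol.

Now we look at the two transition states and take the bonds one at a time. For the charges and the progress of the bonds, the bond orders are of Wiberg's kind, in the IAO basis and the charges are IAO charges, at B3LYP-D3(BJ)/def2-SVP. The transition state is early in both members.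

The group stands on C2. The bond to ask about now is C2-C8. The two members are about the same in the C2-C8 distance and the charge on C1, all at the transition state. Our next bond is C4-C1, and C4 stands at the other end of the dipole, with N6 between it and C2. C4-C1 at the transition state of the vinyl member, 2.34 Å, is longer than that bond at the transition state of the acetyl member, 2.22 Å. Now we set the two new bonds side by side within each member: C2-C8 at the transition state of the vinyl member, 2.48 Å, is longer than C4-C1, 2.34 Å, and C4-C1 at the transition state of the acetyl member, 2.22 Å, is shorter than C2-C8, 2.50 Å.

Let us turn to the charges, beginning on the carbon that carries the change. At C2, the charge on C2 at the transition state of the acetyl member, -0.18 e, is more negative than that at the transition state of the vinyl member, -0.11 e. At C8, its new partner, the charge on C8 at the transition state of the vinyl member, -0.15 e, is more negative than that at the transition state of the acetyl member, -0.12 e.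

Where does each step end? The reaction energy in electronic energy between the separate, relaxed molecules of the two sides at ωB97M-V/def2-TZVP//B3LYP-D3(BJ)/def2-SVP in the gas phase for the acetyl member, -57.8 kcal/mol, is higher than that for the vinyl member, -70.2 kcal/mol. We also set the pair of barriers side by side once again, as the geometry's own level gives them: the barrier in electronic energy above the separated molecules at B3LYP-D3(BJ)/def2-SVP in the gas phase for the vinyl member, 0.5 kcal/mol, is lower than that for the acetyl member, 1.6 kcal/mol.

There remains C4, the methylene end of the dipole. The charge on C4 at the transition state of the vinyl member, -0.27 e, is more negative than that at the transition state of the acetyl member, -0.20 e. Does the charge on C4 go along with the barrier in this pair?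

In this pair the lower barrier in electronic energy above the separated molecules at ωB97M-V/def2-TZVP//B3LYP-D3(BJ)/def2-SVP in the gas phase goes with the more negative charge on C4 at the transition state.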